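The question: how high is the barrier of the step `C[C:5](C)=[S+:8][O-:3].COC(OC)[C:4]#[C:9]C>>COC(OC)[C:4]1=[C:9](C)[O:3][S:8][C:5]1(C)C`, and on what does that number depend?

C5 carries two methyl groups and is double-bonded to S8, which bears the positive formal charge and holds O3 with the negative one. C4 carries the dimethoxymethyl group, C9 carries a methyl group, and a triple bond joins these two carbons. Two bonds form, C5-C4 and O3-C9, and a ring of five atoms closes through C4, C9, O3, S8 and C5. C5-S8 drops to a single bond, and C4-C9 is drawn as a double bond in the product. The step drawn here, read from left to right, is a 1,3-dipolar cycloaddition of a sulfine (a thiocarbonyl oxide) to an alkyne.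

From the structures alone, the forecaster reasoned that the alkyne would lack a strong acceptor. It reasoned that the acetal would withdraw only weakly and that the methyl group would donate mildly. The frontier-orbital gap should then be moderate. The forecaster thought that the weak carbon-sulfur double bond would be easily given up, which would lower the distortion cost on the dipole side. The alkyne would still have to bend at both ends, and the two heavily substituted carbons meeting at C5-C4 should add to the cost. For the reaction energy, the forecaster expected clear exothermicity from trading a weak carbon-sulfur pi bond and an alkyne pi bond for new single bonds. It reasoned that the weak sulfur-oxygen bond and eclipsing ring substituents would keep the gain below that of oxygen- or nitrogen-rich dipoles.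

Unless something else is named, an energy here is an electronic energy at ωB97M-V/def2-TZVP on geometries from B3LYP-D3(BJ)/def2-SVP in the gas phase, and a barrier is counted from the separated molecules. The calculation gives a barrier of 21.4 kcal/mol in electronic energy above the separated molecules at ωB97M-V/def2-TZVP//B3LYP-D3(BJ)/def2-SVP in the gas phase. The blind forecast of 21.0 kcal/mol for the barrier in electronic energy above the separated molecules at ωB97M-V/def2-TZVP//B3LYP-D3(BJ)/def2-SVP in the gas phase came out 0.4 kcal/mol too low, which counts as a hit.

The two partners also meet in a complex, a starting point of its own, and from there the climb comes to a barrier of 29.5 kcal/mol in electronic energy above the complex of the two partners at ωB97M-V/def2-TZVP//B3LYP-D3(BJ)/def2-SVP in the gas phase.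

Next comes the method. Keeping the structures of the saddle point and of the minima on both sides as B3LYP-D3(BJ)/def2-SVP gave them, the barrier in electronic energy above the separated molecules in the gas phase is 11.4 kcal/mol at B3LYP-D3(BJ)/def2-SVP, 11.2 kcal/mol at B3LYP-D3(BJ)/6-31G(d), 16.2 kcal/mol at M06-2X/6-311+G(d,p), 22.5 kcal/mol at M06-2X/def2-TZVP and 21.4 kcal/mol at ωB97M-V/def2-TZVP. With the basis set alone changed, in electronic energy in the gas phase, the change from B3LYP-D3(BJ)/def2-SVP to B3LYP-D3(BJ)/6-31G(d)//B3LYP-D3(BJ)/def2-SVP moves the barrier, counted from the separated molecules, by 0.2 kcal/mol, which counts as about the same. With functional and basis set both changed, in electronic energy in the gas phase, the change from B3LYP-D3(BJ)/def2-SVP to M06-2X/6-311+G(d,p)//B3LYP-D3(BJ)/def2-SVP raises the barrier, counted from the separated molecules, by 4.7 kcal/mol, and for the second such pair, in electronic energy in the gas phase, the change from B3LYP-D3(BJ)/def2-SVP to M06-2X/def2-TZVP//B3LYP-D3(BJ)/def2-SVP raises the barrier, counted from the separated molecules, by 11.0 kcal/mol.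

The solvent models come last. Going from the gas phase to a conductor-like polarizable continuum model of toluene at B3LYP-D3(BJ)/def2-SVP, in electronic energy, raises the barrier, counted from the separated molecules, by 2.3 kcal/mol, and going from the gas phase to the SMD (solvation model based on density) continuum model of toluene at B3LYP-D3(BJ)/def2-SVP, in electronic energy, raises the barrier, counted from the separated molecules, by 3.0 kcal/mol. For the other solvent, going from the gas phase to a conductor-like polarizable continuum model of acetonitrile at B3LYP-D3(BJ)/def2-SVP, in electronic energy, raises the barrier, counted from the separated molecules, by 4.3 kcal/mol, and going from the gas phase to the SMD (solvation model based on density) continuum model of acetonitrile at B3LYP-D3(BJ)/def2-SVP, in electronic energy, raises the barrier, counted from the separated molecules, by 4.5 kcal/mol.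

The path ends in the ring with a reaction energy in electronic energy between the minima at the two ends of the path at ωB97M-V/def2-TZVP//B3LYP-D3(BJ)/def2-SVP in the gas phase that comes to -41.8 kcal/mol. The same path has a reaction energy in electronic energy between the minima at the two ends of the path at B3LYP-D3(BJ)/def2-SVP in the gas phase that comes to -49.5 kcal/mol. The separate molecules show a reaction energy in electronic energy between the separate, relaxed molecules of the two sides at ωB97M-V/def2-TZVP//B3LYP-D3(BJ)/def2-SVP in the gas phase that comes to -49.9 kcal/mol. The blind forecast of -36.0 kcal/mol for the reaction energy in electronic energy between the separate, relaxed molecules of the two sides at ωB97M-V/def2-TZVP//B3LYP-D3(BJ)/def2-SVP in the gas phase came out 13.9 kcal/mol too high.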